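In `C[CH:1]=[O:5].[H]/N=[CH:7]\[C:2](N)=O>>[H]/N=[CH:7]\[O:5][CH:1](C)[C:2](N)=O`, C1-C2 forms, O5-C7 forms and C2-C7 breaks. The bonds that change in this step: a carbon-carbon bond forms, a carbon-oxygen bond forms, a carbon-carbon bond breaks and a carbon-oxygen double bond becomes a single bond; the members of its class, steps that start from two molecules, drawn from a public data set and recomputed here, share this pattern. The class takes in which changing bonds share an atom and leaves out all else in a structure; in size the members go up to 10 non-hydrogen atoms. One molecule is acetaldehyde, `C[CH:1]=[O:5]`: C1 is its carbonyl carbon, double-bonded to O5 and bearing a methyl group and a hydrogen. The other molecule, `[H]/N=[CH:7]\[C:2](N)=O`, is a two-carbon chain with a primary amide at one end and an imine at the other. C2 is the amide carbon, carrying the carbonyl oxygen and the amino group, and a single bond joins it to C7. C7 is the imine carbon: it bears a hydrogen and a double bond to a nitrogen that carries a hydrogen of its own. C2-C7 breaks, and the new bond C1-C2 joins the amide carbon to C1. The new bond O5-C7 joins the aldehyde oxygen to the imine carbon, and C1-O5 drops to a single bond. At the saddle point the reacting atoms C1, O5, C7 and C2 form a ring of four atoms. The product, `[H]/N=[CH:7]\[O:5][CH:1](C)[C:2](N)=O`, has O5 as a bridge between C1 and C7: C1 now bears the methyl group, a hydrogen, O5 and the amide carbon C2, and C7 bears O5, a hydrogen and the imine nitrogen. B3LYP-D3(BJ)/def2-SVP for energies, geometries and harmonic frequencies alike, ideal gases at 298.15 K and 1 atm each; in this class two molecules meet at the saddle point, and barriers count from the separated molecules. From electronic to Gibbs free energy a barrier adds three changes: zero-point energy, thermal enthalpy, and entropy times minus the temperature. For this step the calculation gives 72.7 kcal/mol in electronic energy and 83.8 kcal/mol in free energy: its correction is +11.1 kcal/mol. By itself the entropy term is +12.3 kcal/mol: two molecules that moved freely are one unit at the saddle point, and that motion is now vibration. +13.2 kcal/mol is the median correction over 72 of the class's steps, and +11.1 kcal/mol to +15.2 kcal/mol holds four in five of them; the step told here lies at the lower end of that range. To estimate a further step of this class, add 13.2 kcal/mol to its electronic barrier and expect to be within 2.1 kcal/mol, as for at least four in five counted steps. On this step the rule predicts 85.9 kcal/mol, the calculation finds 83.8 kcal/mol, 2.1 kcal/mol away, inside the margin.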